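Look at what sits on the reacting atoms in `C/[N+:3]([O-:8])=[CH:9]/C#N.C[C:5](C)=[N:6]C1CC1>>C[N:3]1[O:8][C:5](C)(C)[N:6](C2CC2)[C@H:9]1C#N`. On the nitrone, N3 carries a methyl group and a formal plus charge, O8 carries a formal minus charge, and C9 carries one hydrogen and a cyano group. On the imine, C5 carries two methyl groups and N6 carries a cyclopropyl group.

As drawn, from left to right, this step is a 1,3-dipolar cycloaddition of a nitrone to an imine.

As drawn, two new bonds form, C9-N6 and O8-C5, and they close a ring of five atoms: N3, O8, C5, N6 and C9. C9-N3 drops to a single bond, and so does N6-C5. N3-O8 is drawn single on both sides and stays in the ring. The product is `C[N:3]1[O:8][C:5](C)(C)[N:6](C2CC2)[C@H:9]1C#N`. It carries no formal charges, and C9 is a stereocentre that bears the cyano group and sits between N3 and N6. C5 is joined to O8 and N6 and keeps its two methyl groups, so it carries no hydrogen. The methyl group on N3 and the cyclopropyl group on N6 are drawn unchanged, and the three-membered ring stays intact. In the calculation the transition state is endo: the cyclopropyl group on N6 points to the side of N3, the dipole's middle atom.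

As someone who has to decide whether to try this, I want three things from the calculation: how high the barrier is, where the transition state lies on the way, and how the two ends of the path compare in energy.

Two conventions for what comes: the setting, unless another is named: electronic energy, B3LYP-D3(BJ)/def2-SVP, the gas phase, with a barrier measured from the complex of the two partners, and the bond orders are of Wiberg's kind, in the IAO basis.

Now look at C9 with N6, and O8 with C5, the two pairs of atoms that end up bonded. 50% of the way along the stretch of the path in which the bonds change, the electronic energy at B3LYP-D3(BJ)/def2-SVP in the gas phase lies 20.6 kcal/mol above the complex of the two partners; C9-N6 measures 1.99 Å (bond order 0.41), O8-C5 measures 2.08 Å (0.34).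

How high is the barrier? The step has a barrier that comes to 20.6 kcal/mol in electronic energy above the complex of the two partners at B3LYP-D3(BJ)/def2-SVP in the gas phase. Beside it stands a barrier that comes to 21.1 kcal/mol in electronic energy above the complex of the two partners at ωB97M-V/def2-TZVP//B3LYP-D3(BJ)/def2-SVP in the gas phase. The path runs in one stage.

Where does the transition state lie? The transition state lies at 52% of the stretch of the path in which the bonds change.

How far have the bond changes come there? Judged by how far the bond changes have come at the transition state, 42% on average (under 40% early, over 60% late), the transition state is central; the per cent of the stretch says where it lies on the way, which is another measure.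

Back to C9-N6 and O8-C5. 74% of the way along the stretch of the path in which the bonds change, the electronic energy at B3LYP-D3(BJ)/def2-SVP in the gas phase lies 12.3 kcal/mol above the complex of the two partners; C9-N6 measures 1.67 Å (bond order 0.78), O8-C5 measures 1.89 Å (0.58). The path goes on beyond the point at 74% of that stretch: the energy there is still 20.5 kcal/mol above the minimum at the product end of the path. The step carries a reaction energy that comes to -8.2 kcal/mol in electronic energy between the minima at the two ends of the path at B3LYP-D3(BJ)/def2-SVP in the gas phase. With the geometries unchanged, a better level, ωB97M-V/def2-TZVP, gives this step a reaction energy of -16.8 kcal/mol.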